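Notes to self on this step, written out so I can retrace it later. As drawn: `[N-:4]=[N+:3]=[O:1].C1CC[C:5](C2CC2)=[CH:6]C1>>C1CC[C@:5]2(C3CC3)[O:1][N:3]=[N:4][C@@H:6]2C1`. Start with what sits on the reacting atoms. C5 carries the cyclopropyl group and a ring methylene. C6 carries one hydrogen and the other ring methylene, and a double bond joins the two carbons inside a six-membered ring. O1 and N4 are the two ends of a three-atom chain with N3 in the middle. Partner A is `[N-:4]=[N+:3]=[O:1]`, which bears O1, N3 and N4, and partner B is `[CH:6]1=[C:5](C2CC2)CCCC1`, which bears C5 and C6.

As drawn, from left to right, this step is a 1,3-dipolar cycloaddition of nitrous oxide to an alkene.

Two bonds form, O1-C5 and N4-C6, and they close a five-membered ring in the product. C5-C6 drops to a single bond. O1-N3 drops to a single bond as well.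

Now the forecast made from the structures alone. The forecaster reasoned that partner A was a reluctant dipole that cost energy to bend into the ring. It expected the cyclopropyl group and the alkyl substitution to make partner B the electron-rich side. The forecaster argued that C5 could then best bear the partial positive charge. From that polarity one would expect an uneven transition state, with N4-C6 further along than O1-C5. N4-C6 should be the shorter forming bond there and O1-C5 should be the longer one. The barrier should carry the bending cost of partner A, and the forecaster expected partner B to take off only part of it.

On to the geometry. The five reacting atoms form a ring at the transition state. That ring has lengths of 2.14 Å for O1-C5 and 2.00 Å for N4-C6 at the transition state. The forecast of 2.40 Å for O1-C5 turned out 0.26 Å too long. The forecast of 2.05 Å for N4-C6 turned out 0.05 Å too long, which counts as a hit. For scale, the product ring has O1-C5 measuring 1.46 Å at the product end of the path and N4-C6 measuring 1.48 Å.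

A convention for the next part: charges are IAO charges and bond orders are Wiberg bond orders in the IAO basis, at B3LYP-D3(BJ)/def2-SVP. The bond order of O1-C5 at the transition state, 0.29, is smaller than that of N4-C6, 0.46. O1-C5 has made 32% of its change in bond order at the transition state, and N4-C6 has made 48% of its change in bond order. The blind forecast that N4-C6 would be further along than O1-C5 at the transition state holds: at the transition state, O1-C5 is less advanced than N4-C6. The same structure has C5-C6 with a bond order of 1.40 at the transition state, O1-N3 with a bond order of 1.38 and N4-N3 with a bond order of 2.06. The forming pair comes with a synchronicity of 0.81 at the transition state, and the two forming bonds have made 40% of their change in bond order on average at the transition state. The saddle point is central, and along the path the bonds change in one stage.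

Next, the energies. Unless something else is named, an energy here is an electronic energy at ωB97M-V/def2-TZVP on geometries from B3LYP-D3(BJ)/def2-SVP in the gas phase and a barrier is counted from the separated molecules. The calculation gives a barrier that comes to 28.4 kcal/mol above the separated molecules, in electronic energy at ωB97M-V/def2-TZVP//B3LYP-D3(BJ)/def2-SVP in the gas phase. The blind forecast of 27.0 kcal/mol for the barrier in electronic energy above the separated molecules at ωB97M-V/def2-TZVP//B3LYP-D3(BJ)/def2-SVP in the gas phase turned out 1.4 kcal/mol too low, which counts as a hit.

Where does the step end? It ends at a reaction energy of -14.1 kcal/mol between the separate, relaxed molecules of the two sides, in electronic energy at ωB97M-V/def2-TZVP//B3LYP-D3(BJ)/def2-SVP in the gas phase.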